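Which bonds change when this cyclic ketone comes apart in `N#Cc1ccc([C:9]2=[C:7](Cl)[CH2:8][C:1](=[O:6])[CH2:3]2)cc1>>N#Cc1ccc([C:9]([C:7](Cl)=[CH2:8])=[CH2:3])cc1.[C-:1]#[O+:6]`?

Two bonds have to break, C8-C1 and C3-C1, and no bond forms between atoms that were apart in the reactant. As drawn, from left to right, this step is a cheletropic loss of carbon monoxide from a cyclic ketone to a diene.

Let us read the reactant atom by atom. It has a five-membered ring made of C9, C7, C8, C1 and C3. C1 is the ketone carbon: it bears O6 through a double bond and has C8 and C3 as its two ring neighbours. Each of those neighbours carries two hydrogens. C7 and C9 share the double bond of the ring. C7 carries a chlorine atom, and C9 carries a benzene ring with a cyano group at the position across that benzene ring from C9.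

Now look at the product side, which has two molecules where the reactant side has one. The four carbons C8, C7, C9 and C3 form an open chain, the diene, with C8 and C3 as its methylene ends. C8-C7 rises to a double bond, C9-C3 rises to a double bond, and C7-C9 drops to a single bond. The other molecule holds C1 and O6: C1-O6 is drawn double in the ketone and triple in carbon monoxide, where C1 has the formal negative charge and O6 the formal positive one.

The structures are the gas-phase ones throughout, and a solvent model is laid on them in single-point calculations; every barrier is taken from the reactant at its lowest located minimum; all barriers rest on electronic energies from B3LYP-D3(BJ)/def2-SVP. This step's barrier is 56.9 kcal/mol in the gas phase and 59.1 kcal/mol in a conductor-like polarizable continuum model of acetonitrile; that makes a shift of +2.2 kcal/mol. Taking the 453 counted steps of the class together, this change of medium moves the barrier by +1.9 kcal/mol in the median; +1.0 kcal/mol to +2.4 kcal/mol covers eight of ten steps; this step, itself counted, lies within that span. With a further step of the class in view, the barrier in the gas phase plus 1.9 kcal/mol serves as the estimate of the one in the conductor-like model of acetonitrile; the margin that goes with the estimate is 0.9 kcal/mol (so far does the span reach from its median); the margin is on the shift alone, not on how true the continuum model is. With this step's own numbers the rule reads 56.9 kcal/mol plus 1.9 kcal/mol, or 58.8 kcal/mol; in the conductor-like model of acetonitrile the calculation finds 59.1 kcal/mol, and that leaves 0.3 kcal/mol, inside the margin; had nothing been added, 2.2 kcal/mol would lie between the two.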